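`C[Si](C)(C)/[CH:2]=[CH:9]/[CH2:7][B:5](Cl)Cl>>C[Si](C)(C)[C@H:2]([CH:9]=[CH2:7])[B:5](Cl)Cl`

`Cl[B:5](Cl)[CH2:7]/[CH:9]=[CH:2]/c1ccccc1>>Cl[B:5](Cl)[C@H:2](c1ccccc1)[CH:9]=[CH2:7]`

Read from left to right, both reactions drawn here are of one class: each is a 1,3-borotropic shift of an allylboron compound.

The trimethylsilyl member and the phenyl member share one frame: a chain of three carbon atoms, C7, C9 and C2, with a double bond between C9 and C2 and a dichloroboryl group on the methylene end, C7. The boron of that group is B5, and it bears two chlorine atoms. In both reactions the bond B5-C2 forms and the bond B5-C7 breaks in the same step, so the boron changes its carbon partner from C7 to C2. C7-C9 rises to a double bond and C9-C2 drops to a single bond. The one group that is changed is the substituent on C2: a trimethylsilyl group, attached through silicon, in the trimethylsilyl member, and a phenyl ring, attached through one ring carbon, in the phenyl member. C2 is an atom that gains a bond, the new one to B5, so the changed group stands directly on a reacting atom. In each product C2 carries a hydrogen, the changed group, the dichloroboryl group and a vinyl group made up of C9 and C7, with C7 as its methylene end.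

The zero of both barriers is the reactant at its lowest located minimum; which barrier is the lower is said only for gaps over 1.0 kcal/mol; all barriers here are electronic energies from one level, B3LYP-D3(BJ)/def2-SVP; each structure is the one optimised in the gas phase, and the solvent model is laid on it by a single point.

For the trimethylsilyl member the barrier in the gas phase is 21.2 kcal/mol, for the phenyl member it is 26.0 kcal/mol; between the two lies a gap of 4.8 kcal/mol, the trimethylsilyl member being the lower.

The barriers in a conductor-like polarizable continuum model of acetonitrile are 18.4 kcal/mol for the trimethylsilyl member and 23.1 kcal/mol for the phenyl member; between the two lies a gap of 4.7 kcal/mol, the trimethylsilyl member being the lower.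

Set against the gas phase, the conductor-like model of acetonitrile moves the trimethylsilyl member's barrier by -2.8 kcal/mol and the phenyl member's by -2.9 kcal/mol; the gap, the phenyl member's barrier less the trimethylsilyl member's, goes from +4.8 kcal/mol to +4.7 kcal/mol: a move of 0.1 kcal/mol.

Over 90 counted pairs, made of 91 reactions of this class, the same change of medium moves a barrier by 0.5 kcal/mol in the median and a pair's gap by 0.2 kcal/mol, sizes without sign; eight of ten gaps move by 0.4 kcal/mol or less; of the 56 pairs whose gap is called in the gas phase, the order is kept in the conductor-like model of acetonitrile by 54, turned round by none and too close to call for 2; this pair is one of those counted.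

Turning to a further pair of the class, the gap in the gas phase carries over to the conductor-like model of acetonitrile as it is, within 0.4 kcal/mol in eight cases of ten; a single barrier is another matter: its median move, 0.5 kcal/mol, is at least twice the gap's, 0.2 kcal/mol; what is counted is how the change of medium carries through a pair, not the error of the continuum model.

Worked on this pair: a move of 0.1 kcal/mol, within the 0.4 kcal/mol that eight of ten keep; the order of the two holds, with the trimethylsilyl member the lower in the gas phase as in the conductor-like model of acetonitrile.

How often such an estimate holds was counted on some computed cases of the class; for further cases it may hold less often.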